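As drawn, the reactant `N[N:1]([N:2]=[O:6])[CH:7]=O` carries three groups on N1: an amino group, a formyl group through C7, and a nitroso group through N2, whose oxygen is O6. In the product `N/[N:1]=[N+:2](\[O-:6])[CH:7]=O` the formyl carbon C7 sits on N2, which is drawn with a positive formal charge and bears O6 as an oxide, while N1 keeps the amino group and is drawn with a double bond to N2. Two bonds are redrawn. C7-N2 forms. N1-C7 breaks. N1 and N2 are joined throughout, so the reacting atoms N1, N2 and C7 make up a ring of three atoms at the transition state, and the step is a shift of the formyl group from one nitrogen to its neighbour.

What would one expect from these structures alone? The forecaster pictured the lone pair of the nitroso nitrogen attacking the formyl carbon. The forecaster reasoned that a nitroso nitrogen should be a poor nucleophile, and that an amide-type bond to carbon would have to be given up within a three-centre arrangement. It reasoned that the barrier should therefore lie above that of ordinary acyl transfers. On the sequence, the forecaster expected the new bond to nitrogen to develop ahead of the cleavage, since addition to the carbonyl carbon should begin the event. The forecaster inferred that the path would show an addition-like stage and then a cleavage-like stage, though it expected no intermediate. With both partial bonds thought to be alike at the saddle point, the forecaster judged that the transition state would be central.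

Two conventions are needed for following the path: barriers are counted from the minimum at the reactant end of the path; unless something else is named they are given in electronic energy, in the gas phase, at B3LYP-D3(BJ)/def2-SVP; and by bond order is meant the Wiberg bond order in the IAO basis, by charge the IAO charge.

The place to look at the reactant end is the triangle itself, that is, where C7 stands relative to its two nitrogen neighbours. The calculation gives that at 1% of the stretch of the path in which the bonds change the electronic energy at B3LYP-D3(BJ)/def2-SVP in the gas phase is 10.3 kcal/mol above the minimum at the reactant end of the path, with C7-N2 at 2.27 Å (bond order 0.02), N1-C7 at 1.44 Å (0.97).

Next comes the top of the path. For the shift the calculation gives a barrier of 39.9 kcal/mol in electronic energy above the minimum at the reactant end of the path at B3LYP-D3(BJ)/def2-SVP in the gas phase, and beside it a barrier of 40.2 kcal/mol in electronic energy above the minimum at the reactant end of the path at ωB97M-V/def2-TZVP//B3LYP-D3(BJ)/def2-SVP in the gas phase. On the height, the blind forecast of 36.0 kcal/mol for the barrier in electronic energy above the minimum at the reactant end of the path at B3LYP-D3(BJ)/def2-SVP in the gas phase came out 3.9 kcal/mol too low. On the location of the saddle point, the blind forecast that the transition state would be central holds: judged by how far the bond changes have come, the transition state is central.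

What remains is to see where C7 has arrived at the product end, again by its two distances to nitrogen. There the calculation gives that at 99% of the stretch of the path in which the bonds change the electronic energy at B3LYP-D3(BJ)/def2-SVP in the gas phase is 17.7 kcal/mol above the minimum at the reactant end of the path, with C7-N2 at 1.48 Å (bond order 0.86), N1-C7 at 2.18 Å (0.06).

Do the two bonds change one after the other? On the sequence, the blind forecast that C7-N2 would change before N1-C7 along the path stays open: the calculation does not settle it. On the course of the path, the forecast that the path would run in two stages does not hold: along the path the bonds change in one stage.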